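`C=CC(=O)OC[CH:10]=[CH2:6].FC(F)(F)[C:9](=[O:8])[O:5][OH:1]>>C=CC(=O)OC[C@H:10]1[CH2:6][O:1]1.FC(F)(F)[C:9]([OH:8])=[O:5]`

`C=CC(=O)OC[CH:10]=[CH2:6].C[C:9](=[O:8])[O:5][OH:1]>>C=CC(=O)OC[C@@H:10]1[CH2:6][O:1]1.C[C:9]([OH:8])=[O:5]`

The pair shown is made of two reactions of a single class: from left to right as drawn, an epoxidation of an alkene by a peracid (the Prilezhaev reaction) each time.

Same in the trifluoromethyl member and the methyl member: the alkene partner on the left-hand side, and the named atoms whose bonds change. That partner is an ester with a terminal carbon-carbon double bond, C10 to C6, in its alcohol part; C6 is the methylene end. Beside it stands the peracid, a chain running C9, O5, O1, H1, with O8 double-bonded to C9. On the right-hand side stand an epoxide and a carboxylic acid. The three-membered ring of the epoxide is made of C6, C10 and O1. The acid carries the former H1 on O8.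

In both members, C6-O1, C10-O1 and H1-O8 are new on the right-hand side, while O1-H1 and O1-O5 are gone. C6-C10 drops to a single bond, C9-O8 drops to a single bond, and O5-C9 rises to a double bond.

The one changed group is the substituent on C9: a trifluoromethyl group in the trifluoromethyl member, a methyl group in the methyl member. On both sides it sits directly on C9, an atom whose bonds to O5 and O8 change. On the left-hand side, C9 and O1 are linked through O5. On the right-hand side the group belongs to the acid, and the new ring stands in the other molecule.

The level B3LYP-D3(BJ)/def2-SVP and electronic energy are common to the four reaction energies; in the solvent model no structure is relaxed again: reactants and products stand as optimised in the gas phase; lower means more negative or less positive, and a lower member is named only where the two differ by more than 1.0 kcal/mol; for both members the reaction energy is taken between the separate, relaxed molecules of the two sides, right-hand side less left-hand side.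

In the gas phase the trifluoromethyl member shows a reaction energy of -51.9 kcal/mol, the methyl member one of -48.4 kcal/mol: a difference of 3.5 kcal/mol, and the trifluoromethyl member lies lower.

In a conductor-like polarizable continuum model of toluene, -53.5 kcal/mol is computed as the reaction energy of the trifluoromethyl member, -49.3 kcal/mol as that of the methyl member; the trifluoromethyl member's reaction energy is the lower of the two, by 4.2 kcal/mol.

Run the methyl member's reaction forwards and the trifluoromethyl member's backwards, on paper: the energy of that exchange is the methyl member's reaction energy less the trifluoromethyl member's.

From the gas phase to the conductor-like model of toluene, -1.6 kcal/mol is the shift of the trifluoromethyl member's reaction energy and -0.9 kcal/mol that of the methyl member's; with its sign, the difference is +3.5 kcal/mol before and +4.2 kcal/mol after the change, 0.7 kcal/mol apart.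

The count for this class covers 570 pairs built from 412 reactions: 0.2 kcal/mol is the median size of a difference's change, 1.5 kcal/mol that of a reaction energy's shift; in eight pairs out of ten the change is 0.5 kcal/mol or less; ranking is possible in the gas phase for 314 pairs: in the conductor-like model of toluene the ranking comes out the same in 302, opposite in none, too close to call in 12; that count includes this pair.

If a further pair from the class is to be judged, the difference in the gas phase is kept as the estimate in the conductor-like model of toluene, with 0.5 kcal/mol either way covering eight cases out of ten; of the 314 ranked pairs the ranking survives in 302; the 0.2 kcal/mol of a difference compares with 1.5 kcal/mol for a reaction energy on its own: at least double; whether the continuum model is right in itself, these counts do not say.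

Carried over unchanged, this pair's difference would be off by 0.7 kcal/mol, outside the 0.5 kcal/mol allowed; the ranking is the same both times: the trifluoromethyl member lies lower in the gas phase and in the conductor-like model of toluene.

How often such an estimate holds was counted on some computed cases of the class; for further cases it may hold less often.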